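What goes on in this step, `c1(N(C(=O)c2cc(OC)c(cc2)OC)C[CH:7]=[CH2:4])cc(-c2oc3cccnc3n2)cc(CN(C)C)[c:3]1>>CN(Cc1cc(-c2oc3c(n2)nccc3)cc2N(C[CH:7][CH2:4][c:3]21)C(=O)c1ccc(c(c1)OC)OC)C`, and how high is its barrier?

Let us begin with the bonds. C4-C3 forms, and it is the one new bond between heavy atoms. Nothing breaks as drawn, and C4-C7 drops to a single bond. Now look at who takes part. C3 is a carbon of the benzene ring that carries no hydrogen, and the radical sits there in the reactant. On one side of C3 stands the ring carbon bearing the amide nitrogen, and on the other side the ring carbon bearing the dimethylaminomethyl group. C4 is the terminal methylene of the allyl group, and C7 is its inner carbon, linked through one more methylene to that same nitrogen. In the product the radical sits on C7. The drawing shows a six-membered ring closure by an aryl radical onto an allyl group.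

So we have two questions about geometry: how close do C4 and C3 come at the top, and how much has the double bond changed there? The drawn double bond appears in the calculation as C4-C7 at 1.32 Å at the reactant end of the path. The computed geometry then has C4-C3 at 2.32 Å in the transition structure, beside C4-C7 at 1.34 Å at the saddle point. Once the ring is closed, the optimised structure has C4-C3 measuring 1.51 Å at the end of the path, along with C4-C7 of length 1.49 Å at the product end of the path.

Now for your question about height. For the energies, numbers mean gas-phase free energy (low modes after Grimme, 298 K, 1 atm), counted from the minimum at the start of the path. A neural network potential named OrbMol v2 provided both geometries and energies. The ring closure needs a barrier of 6.0 kcal/mol. And where does the step finish? The calculation assigns it a reaction energy of -34.9 kcal/mol between the two end minima. A single initial conformer stands behind the barrier. The potential approximates ωB97M-V with def2-TZVPD.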